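`Cl[C:4]#[N+:3][N-:2]c1ccccc1.CO[C:7]#[CH:6]>>CO[c:7]1[c:4](Cl)[n:3][n:2](-c2ccccc2)[cH:6]1`

`Cl[C:4]#[N+:3][N-:2]c1ccccc1.OC[C:7]#[CH:6]>>OC[c:7]1[c:4](Cl)[n:3][n:2](-c2ccccc2)[cH:6]1`

One class holds both reactions shown: taken from left to right as drawn, either one is a 1,3-dipolar cycloaddition of a nitrile imine to an alkyne.

The single change between the two reactions lies in the alkyne: the methoxy member carries a methoxy group on C7, the hydroxymethyl member a hydroxymethyl group there. On the left-hand side of each reaction stand two molecules. One is the same in both members, the nitrile imine, a chain of C4, N3 and N2 with chlorine on C4 and a phenyl ring on N2. The other is the alkyne, with C7 triply bonded to C6 and a hydrogen on C6. On the right-hand side stands one molecule, a five-membered ring of C4, N3, N2, C6 and C7. The right-hand side has two bonds that the left-hand side lacks, C4-C7 and N2-C6. No bond between two atoms is gone. The triple bonds C4-N3 and C7-C6 of the left-hand side are ring bonds on the right-hand side, and the formal charges on N3 and N2 have gone. On both sides the changed group stands on C7, an atom whose bonds change. In the methoxy member its oxygen is bonded directly to C7, with the methyl carbon one atom off. In the hydroxymethyl member its methylene carbon is bonded to C7, and the oxygen is one atom off.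

Lower means more negative or less positive, and a lower member is named only where the two differ by more than 1.0 kcal/mol; the four reaction energies are electronic energies, computed for the gas phase; for both members the reaction energy is taken between the separate, relaxed molecules of the two sides, right-hand side less left-hand side; reactants and products keep the structures optimised at B3LYP-D3(BJ)/def2-SVP, at whichever level their energy is computed. For the reaction energy at B3LYP-D3(BJ)/def2-SVP the calculation returns -116.4 kcal/mol for the methoxy member and -115.1 kcal/mol for the hydroxymethyl member; the two differ by 1.3 kcal/mol, with the methoxy member the lower. At ωB97M-V/def2-TZVP the methoxy member shows a reaction energy of -120.0 kcal/mol, the hydroxymethyl member one of -117.7 kcal/mol: the methoxy member is lower in reaction energy by 2.3 kcal/mol. The hydroxymethyl member's reaction energy less the methoxy member's equals the energy of an exchange on paper, in which the hydroxymethyl member's reaction runs forwards and the methoxy member's backwards. Putting ωB97M-V/def2-TZVP in place of B3LYP-D3(BJ)/def2-SVP shifts the methoxy member's reaction energy by -3.6 kcal/mol and the hydroxymethyl member's by -2.6 kcal/mol; the difference between the two changes by 1.0 kcal/mol, from +1.3 kcal/mol to +2.3 kcal/mol. From 136 reactions of this class 114 pairs were formed and counted: signs aside, the median is 2.5 kcal/mol for a reaction energy's shift and 0.4 kcal/mol for a difference's change, and 1.1 kcal/mol bounds the change in eight pairs out of ten; ranking is possible at B3LYP-D3(BJ)/def2-SVP for 87 pairs: at ωB97M-V/def2-TZVP the ranking comes out the same in 83, opposite in none, too close to call in 4; this pair was itself counted. For one more pair from the class, take the difference as it stands at B3LYP-D3(BJ)/def2-SVP and use that value at ωB97M-V/def2-TZVP: eight pairs out of ten stay within 1.1 kcal/mol; the lower member stays the lower in 83 of 87 pairs that can be ranked; for a single reaction energy the median shift is 2.5 kcal/mol, two times the difference's 0.4 kcal/mol or more; agreement between the two settings is counted; the accuracy of either level is a separate matter. In this pair the difference changes by 1.0 kcal/mol, within the rule's 1.1 kcal/mol; the methoxy member stays the lower member, at B3LYP-D3(BJ)/def2-SVP and at ωB97M-V/def2-TZVP.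

How often such an estimate holds was counted on some computed cases of the class; for further cases it may hold less often.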